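Which bonds change in this bridged ketone, and how high is the barrier of the step? Start with the reaction as drawn, `FC(F)(F)[C:6]1=[C:2](c2ccccc2)[C@@H:7]2CC[C@H:4]1[C:1]2=[O:8]>>[O+:8]#[C-:1].FC(F)(F)[C:6]1=[CH:4]CC[CH:7]=[C:2]1c1ccccc1`, where a trifluoromethyl group sits on C6 and a phenyl group on C2, and each of these two alkene carbons stands next to a bridgehead. As drawn, from left to right, this step is a cheletropic loss of carbon monoxide from a cyclic ketone to a diene.

The reactant is a bicyclic ketone with seven carbons in its ring framework. Its bridgeheads are C4 and C7, each bearing one hydrogen, and three bridges join them. The carbonyl carbon C1, with O8 as its oxygen, is a bridge of one atom, and it bears nothing beyond that oxygen and the two bridgeheads. The alkene carbons C6 and C2 form a bridge of two atoms, with C6 bonded to C4 and C2 bonded to C7. Two methylene groups form the third bridge.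

Now take the changes. Two bonds break, C7-C1 and C4-C1, and both of them belong to the carbonyl carbon. No bond forms here between atoms that start apart. Breaking those two bonds releases C1 and O8 as carbon monoxide, drawn with a triple bond between the two atoms where the ketone has a double bond. In the organic product, C7-C2 rises to a double bond, C6-C4 rises to a double bond, and C2-C6 drops to a single bond. The one-atom bridge is gone, and a six-membered ring remains, with its two double bonds joined through C2-C6.

The geometries come from B3LYP-D3(BJ)/def2-SVP; the barriers, electronic energies in the gas phase, count from the reactant at its lowest located minimum. This step's barrier is 35.8 kcal/mol at M06-2X/def2-TZVP and 38.3 kcal/mol at ωB97M-V/def2-TZVP: it moves by +2.5 kcal/mol. Among the 378 steps of its class computed alike the median move is +2.4 kcal/mol; between +2.0 kcal/mol and +2.7 kcal/mol lie eight of ten: this step lies inside that span. In eight of ten or more of these steps the class's median, added to the barrier at M06-2X/def2-TZVP, gave the barrier at ωB97M-V/def2-TZVP to within 0.4 kcal/mol: on a next step of the class computed alike allow for that much. On this step itself 35.8 kcal/mol with the median added gives 38.2 kcal/mol, 0.1 kcal/mol from the 38.3 kcal/mol at ωB97M-V/def2-TZVP: within that allowance.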